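Exam question: what does "the barrier" mean for the step `C=CC(=O)OC[CH:4]=[CH2:2].FC(F)(F)[C:3](=[O:5])[O:1][OH:7]>>C=CC(=O)OC[C@H:4]1[CH2:2][O:7]1.FC(F)(F)[C:3]([OH:5])=[O:1]`, and which numbers stand under that word?

The answer starts at the reacting atoms. In the alkene, C2 is a bare methylene end, and C4 bears one hydrogen and a methylene group that links it to the ester oxygen. The second carbon-carbon double bond of that molecule, in the ester's acid part, carries no labels and stands unchanged on both sides. In the peracid, O7 bears H7 and is bonded to O1, O1 is bonded to C3, and C3 also carries the carbonyl oxygen O5 and the trifluoromethyl group.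

As drawn, C2-O7 and C4-O7 form, O7-O1 and O7-H7 break, and H7-O5 forms. C2-C4 drops to a single bond, C3-O5 drops to a single bond, and O1-C3 rises to a double bond. The product `C=CC(=O)OC[C@H]1CO1` holds a three-membered ring of two carbons and one oxygen, and the other product is `O=C(O)C(F)(F)F`.

As drawn, from left to right, this step is an epoxidation of an alkene by a peracid (the Prilezhaev reaction).

Two questions are open. How high is the saddle point of this step? How much does that height depend on the level of theory applied to one fixed set of structures?

A barrier needs a convention, and for this step here the level is ωB97M-V/def2-TZVP//B3LYP-D3(BJ)/def2-SVP in the gas phase, energies are told in electronic energy and a barrier is measured from the separated molecules, save where something else is named. The calculation gives a 17.3 kcal/mol barrier at ωB97M-V/def2-TZVP//B3LYP-D3(BJ)/def2-SVP in the gas phase, in electronic energy, above the separated molecules.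

That is one figure for one saddle point. The same structures can be taken to other levels of theory. Keeping the structures of the saddle point and of the minima on both sides as B3LYP-D3(BJ)/def2-SVP gave them, the barrier in electronic energy above the separated molecules in the gas phase is 5.1 kcal/mol at B3LYP-D3(BJ)/def2-SVP, 18.1 kcal/mol at M06-2X/6-311+G(d,p), 9.1 kcal/mol at PBE0-D3(BJ)/def2-SVP, 11.1 kcal/mol at PBE0-D3(BJ)/def2-TZVP and 17.3 kcal/mol at ωB97M-V/def2-TZVP.

Each of these figures can also be read against the level that produced the structures. In electronic energy in the gas phase, the change from B3LYP-D3(BJ)/def2-SVP to M06-2X/6-311+G(d,p)//B3LYP-D3(BJ)/def2-SVP raises the barrier, counted from the separated molecules, by 13.0 kcal/mol. Next, in electronic energy in the gas phase, the change from B3LYP-D3(BJ)/def2-SVP to PBE0-D3(BJ)/def2-SVP//B3LYP-D3(BJ)/def2-SVP raises the barrier, counted from the separated molecules, by 4.0 kcal/mol. Likewise, in electronic energy in the gas phase, the change from B3LYP-D3(BJ)/def2-SVP to PBE0-D3(BJ)/def2-TZVP//B3LYP-D3(BJ)/def2-SVP raises the barrier, counted from the separated molecules, by 6.0 kcal/mol.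

Where does the step lead? The calculation finds a reaction energy of -59.2 kcal/mol at ωB97M-V/def2-TZVP//B3LYP-D3(BJ)/def2-SVP in the gas phase, in electronic energy, between the minima at the two ends of the path. The same path also shows a reaction energy of -58.5 kcal/mol at B3LYP-D3(BJ)/def2-SVP in the gas phase, in electronic energy, between the minima at the two ends of the path.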